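The isopropoxy member: `[CH3:8][OH:5].CC(C)OC[C:3](C)=[O:6]>>[CH2:8]=[O:5].CC(C)OC[C@H:3](C)[OH:6]`. The propyl member: `[CH3:8][OH:5].CCCC[C:3](C)=[O:6]>>[CH2:8]=[O:5].CCCC[C@H:3](C)[OH:6]`. The pair shown is made of two reactions of a single class: from left to right as drawn, an uncatalysed transfer of two hydrogens from an alcohol to a carbonyl group each time.

The single change between the two structures is one group: the isopropoxy member carries an isopropoxy group where the propyl member carries a propyl group. On the left-hand side of each reaction stand methanol and a ketone, with C3 as the carbonyl carbon and O6 as its oxygen; in methanol, C8 bears H8 and O5 bears H5. On the right-hand side stand formaldehyde and the secondary alcohol made from that ketone. The same bonds change in both members. H8-C3 forms at the old carbonyl carbon, and H5-O6 forms at the old carbonyl oxygen. H8-C8 breaks and O5-H5 breaks. C8-O5 rises to a double bond, and C3-O6 drops to a single bond. The changed group stands on none of these atoms. On both sides of each reaction it is bonded to the methylene carbon attached to C3, two bonds from C3.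

The four numbers rest on the structures optimised in the gas phase; right-hand side less left-hand side, taken between the separate, relaxed molecules of the two sides: that is either member's reaction energy; the level B3LYP-D3(BJ)/def2-SVP and electronic energy are common to the four reaction energies; lower means further towards the negative; at 1.0 kcal/mol or less apart, two reaction energies are too close to call. In the gas phase the reaction energy of the isopropoxy member is 4.9 kcal/mol and that of the propyl member 9.6 kcal/mol; the isopropoxy member's reaction energy is the lower of the two, by 4.7 kcal/mol. In a conductor-like polarizable continuum model of acetonitrile the isopropoxy member shows a reaction energy of 6.4 kcal/mol, the propyl member one of 10.7 kcal/mol; the difference comes to 4.3 kcal/mol, and the lower value belongs to the isopropoxy member. The difference, the propyl member's reaction energy less the isopropoxy member's, is what a formal exchange would cost or give: the propyl member's reaction forwards together with the isopropoxy member's backwards. The shifts from the gas phase to the conductor-like model of acetonitrile are +1.5 kcal/mol (the isopropoxy member) and +1.1 kcal/mol (the propyl member); the difference reads +4.7 kcal/mol in the gas phase and +4.3 kcal/mol in the conductor-like model of acetonitrile and so changes by 0.4 kcal/mol. The count for this class covers 242 pairs built from 215 reactions: this change of medium shifts a reaction energy by 0.8 kcal/mol and the difference within a pair by 0.5 kcal/mol, median sizes; in eight pairs out of ten the difference changes by at most 1.1 kcal/mol; a lower member is named in the gas phase in 153 pairs; in the conductor-like model of acetonitrile that member stays lower in 143, gives way in none, and the call is too close in 10; this pair was itself counted. If the pair is a new one of this class, estimate the difference in the conductor-like model of acetonitrile by the one in the gas phase; eight times out of ten the two lie within 1.1 kcal/mol; the lower member stays the lower in 143 of 153 pairs that can be ranked; for a single reaction energy the median shift is 0.8 kcal/mol, above the difference's 0.5 kcal/mol yet under two times that; what is measured is the change of medium, not the error of the continuum model. In this pair the difference changes by 0.4 kcal/mol, within the rule's 1.1 kcal/mol; in the gas phase as in the conductor-like model of acetonitrile, the lower reaction energy belongs to the isopropoxy member.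

How often such an estimate holds was counted on some computed cases of the class; for further cases it may hold less often.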